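`CC(C)O/[CH:5]=[CH:9]\[CH2:4][O:7][C:3]#[N:6]>>CC(C)O[C@@H:5]([CH:9]=[CH2:4])[N:6]=[C:3]=[O:7]`

`Fc1cc(F)cc(/[CH:5]=[CH:9]\[CH2:4][O:7][C:3]#[N:6])c1>>Fc1cc(F)cc([C@@H:5]([N:6]=[C:3]=[O:7])[CH:9]=[CH2:4])c1`

Each of the two reactions drawn here, read from left to right, is a [3,3]-sigmatropic rearrangement of an allylic cyanate or thiocyanate to an isocyanate or isothiocyanate.

One group separates the two structures: C5 carries an isopropoxy group in the isopropoxy member and a 3,5-difluorophenyl group in the 3,5-difluorophenyl member. The isopropoxy group is joined to C5 through its oxygen, and the aryl group through a ring carbon, with its two fluorines on ring carbons further off. The rest of the reactant is shared. C3 is triple-bonded to N6 and singly bonded to O7, O7 sits on the methylene carbon C4, and C4 sits on the alkene carbon C9, which is double-bonded to C5. The group on C5 and the methylene carbon C4 are drawn cis across that alkene.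

The reacting chain runs C5, C9, C4, O7, C3, N6, and its two ends meet: N6-C5 forms and O7-C4 breaks. In the same step C9-C5 drops to a single bond, C4-C9 rises to a double bond, C3-O7 rises to a double bond, and N6-C3 goes from triple to double. The varied group stands directly on C5, an atom that gains a bond. In each product C5 is a stereocentre bearing hydrogen, the varied group, a vinyl group made of C9 and C4, and the isocyanate nitrogen N6.

The geometries come from the gas phase for both media; for either member a barrier is the height above the reactant at its lowest located minimum; electronic energy and the level B3LYP-D3(BJ)/def2-SVP apply to every barrier here; at 1.0 kcal/mol or less a gap counts as too close to call.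

In the gas phase one finds a barrier of 9.3 kcal/mol for the isopropoxy member and of 15.0 kcal/mol for the 3,5-difluorophenyl member, a gap of 5.7 kcal/mol with the isopropoxy member as the lower.

For the isopropoxy member the barrier in a conductor-like polarizable continuum model of toluene is 7.5 kcal/mol, for the 3,5-difluorophenyl member it is 14.5 kcal/mol; the isopropoxy member's is the lower by 7.0 kcal/mol.

The change from the gas phase to the conductor-like model of toluene moves the isopropoxy member's barrier by -1.8 kcal/mol and the 3,5-difluorophenyl member's by -0.5 kcal/mol; the gap, the 3,5-difluorophenyl member's barrier less the isopropoxy member's, goes from +5.7 kcal/mol to +7.0 kcal/mol: a move of 1.3 kcal/mol.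

Over 212 counted pairs, made of 155 reactions of this class, 0.6 kcal/mol is the median size of a barrier's move and 0.4 kcal/mol that of a gap's; eight of ten gaps move by 1.0 kcal/mol or less; the order that is called in the gas phase, in 144 pairs, stands in the conductor-like model of toluene in 140, is turned round in none and is too close to call in 4; this pair is one of those counted.

For a further pair of this class, the gap in the conductor-like model of toluene is usually found within 1.0 kcal/mol of the gap in the gas phase; a single barrier moves further, though by less than twice as much: 0.6 kcal/mol in the median against 0.4 kcal/mol; the 1.0 kcal/mol comes from the spread of the gaps' moves and says nothing of the error of the continuum model.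

With 1.3 kcal/mol, the move of this pair's gap lies beyond the allowance of 1.0 kcal/mol; the order of the two holds, with the isopropoxy member the lower in the gas phase as in the conductor-like model of toluene.

How often such an estimate holds was counted on some computed cases of the class; for further cases it may hold less often.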